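`Clc1ccc(/[N:8]=[CH:1]/[CH:4]=[N+:3]=[N-:7])cc1`

The bonds to be made and broken, named by the labels on N8, N7, C1, C4 and N3, stand in the reaction as drawn: `Clc1ccc(/[N:8]=[CH:1]/[CH:4]=[N+:3]=[N-:7])cc1>>Clc1ccc(-[n:8]2[n:7][n:3][cH:4][cH:1]2)cc1`. As drawn, from left to right, this step is a ring closure of an alpha-diazoimine to a 1,2,3-triazole. The new bond is N8-N7, and no link between two atoms is gone on the product side. Reactant and product are isomers. The reactant is an open chain with an imine at one end and a diazo unit at the other. N8 is the imine nitrogen and C1 the imine carbon; C4 is the diazo carbon, N3 the central diazo nitrogen and N7 the terminal one. As drawn, N3 bears a formal positive charge and N7 a formal negative charge. N8 and N7 are the two ends of the reacting chain, so joining them closes a ring. The product is a neutral triazole, and its five ring atoms are three nitrogens and two carbons. In a drawing of that ring with localised bonds, N8-C1 and C4-N3 drop to single bonds and C1-C4 rises to a double bond. N8 carries a para-chlorophenyl group on both sides of the step, and C1 and C4 carry one hydrogen each. Each reaction energy is the difference between the reactant and the product, each at its lowest located minimum: what the product side has, less what the reactant side has; the level is B3LYP-D3(BJ)/def2-SVP in the gas phase, for geometries and harmonic frequencies too; in this class one molecule becomes another; each species counts as an ideal gas at 1 atm, 298.15 K. For this step the calculation gives a reaction energy of -17.7 kcal/mol in electronic energy and of -14.4 kcal/mol in free energy: its correction is +3.3 kcal/mol. The number of molecules stays the same, so translation and nearly all rotation carry over: the entropy term alone comes to +1.9 kcal/mol; the rest of the correction, +1.4 kcal/mol, is zero-point energy and thermal enthalpy. Class aside, over 14,077 computed steps in which one molecule becomes another, none larger than 26 non-hydrogen atoms, around a median of 0.0 kcal/mol, four in five of the corrections lie from -1.7 kcal/mol to +2.8 kcal/mol; a step of an unknown class can go by its electronic reaction energy alone, give or take 2.8 kcal/mol. Set apart as this class, 92 counted steps show a median correction of +3.1 kcal/mol, with +2.3 kcal/mol to +3.7 kcal/mol for four in five; this step lies inside that range. For a further step of the class: add 3.1 kcal/mol to its electronic reaction energy to obtain the one in free energy; margin 0.8 kcal/mol (how far that range reaches from its median); neither margin says how accurate a reaction energy is at this level: each measures the spread of the correction. This step by the coarser rule: -17.7 kcal/mol unchanged, against -14.4 kcal/mol from the calculation, a gap of 3.3 kcal/mol, outside that rule's margin of 2.8 kcal/mol. Worked with the class's median, -17.7 kcal/mol plus 3.1 kcal/mol comes to -14.6 kcal/mol, 0.2 kcal/mol from the computed -14.4 kcal/mol, inside the class's margin of 0.8 kcal/mol; here the class's rule comes nearer.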